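A: Look at the groups first. In `Brc1ccc(-c2ccc[c:6]([N:8]=[N+:4]=[N-:9])[n:3]2)cc1>>Brc1ccc(-c2ccc[c:6]3[n:8][n:4][n:9][n:3]23)cc1` the azide chain runs N8, N4, N9 and stands on C6, and C6 is bonded to the ring nitrogen N3.

B: And the other neighbour of N3?

A: That carbon bears the bromophenyl group, with the bromine para on the phenyl ring. As drawn, from left to right, this step is an azide-tetrazole ring closure.

B: Which bond must form?

A: N3-N9 forms, and the end of the chain is tied back to the ring nitrogen. N8 stays on C6 on both sides of the arrow.

B: What would one expect from the structures alone?

A: The forecaster pictured N9 swinging toward N3 with the azide chain bending. The forecaster reasoned that the lone pair on N3 would attack N9. The forecaster expected the cost to lie chiefly in bending the azide and in the weak nucleophilicity of a pyridine nitrogen. The forecaster thought that the azide on the ring would weaken N3 further.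

B: And the end of the step?

A: The forecaster expected a balance. The new nitrogen-nitrogen bond and the tetrazole ring should pay back energy, though the azide would keep its own delocalization. The forecaster argued that the bromophenyl group would be pushed against N9 in the fused product. That twisting should cancel part of the gain. The forecaster concluded that the closure would end marginally downhill, with the tetrazole just below the azide.

B: Now the calculation. What is the convention?

A: What follows is electronic energy at ωB97M-V/def2-TZVP on geometries from B3LYP-D3(BJ)/def2-SVP in the gas phase wherever nothing else is named, with each barrier counted from the reactant at its lowest located minimum.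

B: How high is the saddle point, then?

A: The closure faces a barrier in electronic energy above the reactant at its lowest located minimum at ωB97M-V/def2-TZVP//B3LYP-D3(BJ)/def2-SVP in the gas phase that comes to 19.9 kcal/mol.

B: And the forecast?

A: The blind forecast of 24.0 kcal/mol for the barrier in electronic energy above the reactant at its lowest located minimum at ωB97M-V/def2-TZVP//B3LYP-D3(BJ)/def2-SVP in the gas phase came out 4.1 kcal/mol too high.

B: Is there a second place to start the count?

A: Yes, the minimum at the reactant end of the path, and from there the calculation has a barrier in electronic energy above the minimum at the reactant end of the path at ωB97M-V/def2-TZVP//B3LYP-D3(BJ)/def2-SVP in the gas phase that comes to 19.9 kcal/mol.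

B: Keep the geometries and swap the level: what then?

A: On the geometries optimised at B3LYP-D3(BJ)/def2-SVP, the saddle point's and those of the minima on both sides, the barrier in electronic energy above the reactant at its lowest located minimum in the gas phase comes to 20.8 kcal/mol at B3LYP-D3(BJ)/def2-SVP, 20.9 kcal/mol at M06-2X/6-31G(d), 23.3 kcal/mol at M06-2X/def2-TZVP, 21.1 kcal/mol at PBE0-D3(BJ)/def2-SVP and 19.9 kcal/mol at ωB97M-V/def2-TZVP.

B: Set against the level of the geometries?

A: First, going from B3LYP-D3(BJ)/def2-SVP to M06-2X/6-31G(d)//B3LYP-D3(BJ)/def2-SVP, in electronic energy in the gas phase, moves the barrier, counted from the reactant at its lowest located minimum, by 0.1 kcal/mol, which counts as about the same. Next, going from B3LYP-D3(BJ)/def2-SVP to PBE0-D3(BJ)/def2-SVP//B3LYP-D3(BJ)/def2-SVP, in electronic energy in the gas phase, moves the barrier, counted from the reactant at its lowest located minimum, by 0.3 kcal/mol, which counts as about the same. Last, going from B3LYP-D3(BJ)/def2-SVP to M06-2X/def2-TZVP//B3LYP-D3(BJ)/def2-SVP, in electronic energy in the gas phase, raises the barrier, counted from the reactant at its lowest located minimum, by 2.4 kcal/mol.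

B: Where does the step lead?

A: The path ends with a -2.6 kcal/mol reaction energy in electronic energy between the minima at the two ends of the path at ωB97M-V/def2-TZVP//B3LYP-D3(BJ)/def2-SVP in the gas phase. The step also carries a 3.3 kcal/mol reaction energy in electronic energy between the minima at the two ends of the path at B3LYP-D3(BJ)/def2-SVP in the gas phase. The two sides show a -2.5 kcal/mol reaction energy in electronic energy between the separate, relaxed molecules of the two sides at ωB97M-V/def2-TZVP//B3LYP-D3(BJ)/def2-SVP in the gas phase. The blind forecast of -2.0 kcal/mol for the reaction energy in electronic energy between the separate, relaxed molecules of the two sides at ωB97M-V/def2-TZVP//B3LYP-D3(BJ)/def2-SVP in the gas phase came out 0.5 kcal/mol too high, which counts as a hit.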